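Which bonds change in the step `[H]/N=N/[CH:6]=[N:9]/[H].C[C:8](=[CH2:5])[CH3:3]>>[H]/N=N/[CH:6]([NH2:9])[CH2:5][C:8](C)=[CH2:3]`, and what barrier does the calculation give for it? In `[H]/[N:9]=[CH:6]/N=N/[H]` the reacting carbon C6 is an imine carbon: it bears one hydrogen and a diazenyl group, a nitrogen-nitrogen double bond ending in a hydrogen, and it is joined by a double bond to N9, which bears one hydrogen. In `[CH2:5]=[C:8](C)[CH3:3]`, isobutene, the central carbon C8 bears an unlabelled methyl group and two other carbons: C5, a methylene end joined to C8 by a double bond, and C3, a methyl carbon joined to C8 by a single bond, with H3 as one of its three hydrogens. This is one step in which the two molecules join into one. By its class are meant the steps of two public data sets, computed anew, that share its pattern of bonds formed, broken and changed in order between the same elements. Two bonds form, C5-C6 and H3-N9, and one breaks, C3-H3. C5-C6 joins the methylene end of the alkene to the imine carbon. H3-N9 gives the imine nitrogen the hydrogen that C3 gives up. Three other bonds change in order in the same step: C6-N9 drops to a single bond, C8-C5 drops to a single bond, and C3-C8 rises to a double bond. At the saddle point the reacting atoms C3, C8, C5, C6, N9 and H3 form a ring of six atoms. The product, `[H]/N=N/[CH:6]([NH2:9])[CH2:5][C:8](=[CH2:3])C`, is an open chain: C6 now bears the diazenyl group, a hydrogen, C5 and the amino group N9, which holds the former H3 as its second hydrogen; C5 is a methylene link between C6 and C8, and C3 is a methylene end on C8, which keeps its methyl group. Geometries from B3LYP-D3(BJ)/def2-SVP; on them electronic energies in the gas phase, barriers from the separated molecules. -7.1 kcal/mol: by so much this step's barrier moves from B3LYP/def2-SVP, 26.3 kcal/mol, to B3LYP-D3(BJ)/def2-SVP, 19.2 kcal/mol. Its class, 52 steps computed alike, has a median of -6.9 kcal/mol for that change, with eight of ten from -8.7 kcal/mol to -5.7 kcal/mol: this step lies inside that span. In eight of ten or more of these steps the class's median, added to the barrier at B3LYP/def2-SVP, gave the barrier at B3LYP-D3(BJ)/def2-SVP to within 1.8 kcal/mol: on a next step of the class computed alike allow for that much. On this step itself 26.3 kcal/mol with the median added gives 19.4 kcal/mol, 0.2 kcal/mol from the 19.2 kcal/mol at B3LYP-D3(BJ)/def2-SVP: within that allowance; with nothing added the two barriers lie 7.1 kcal/mol apart; this step is itself among the 52 steps counted.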